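Reading the drawing of `C=C[N+:3](=[CH2:7])[CH2-:5].N[CH:4]=O>>C=C[N:3]([CH3:7])[CH2:5][C:4](N)=O`: a vinyl group sits on N3, and an amino group and a carbonyl oxygen sit on C4. In this step, as in every member of its class, a carbon-carbon bond forms, a carbon-hydrogen bond forms, a carbon-hydrogen bond breaks and a carbon-nitrogen double bond becomes a single bond; the members are steps that start from two molecules, all from a public data set and recomputed here. The class takes in which changing bonds share an atom and leaves out all else in a structure; in size the members go up to 10 non-hydrogen atoms. The first molecule, `C=C[N+:3](=[CH2:7])[CH2-:5]`, is an azomethine ylide: a row of three atoms, C7, N3 and C5, with a double bond between C7 and N3, a formal plus charge on N3 and a formal minus charge on C5. C7 and C5 each bear two hydrogens. The second molecule, `N[CH:4]=O`, is formamide, and its one carbon, C4, bears H4 along with the amino group and the oxygen. Two bonds form. C5-C4 forms, joining the minus-charged end of the row to the carbonyl carbon. C4-H4 breaks, and C7-H4 forms at the opposite end of the row. C7-N3 drops to a single bond. At the saddle point the reacting atoms C4, H4, C7, N3 and C5 form a ring of five atoms. The product, `C=C[N:3]([CH3:7])[CH2:5][C:4](N)=O`, carries no formal charges: C7 is now a methyl group on N3, and C5 is a methylene linking N3 to the amide carbon C4. Both barriers count from the separated molecules, at B3LYP-D3(BJ)/def2-SVP in the gas phase, with geometries and harmonic frequencies of that level; in this class two molecules meet at the saddle point. No vibration is ever at rest; what all of them keep at absolute zero is the zero-point energy, and its change enters the barrier. This step has an electronic barrier of 9.2 kcal/mol; with zero-point energy it stands at 9.1 kcal/mol: a correction of -0.1 kcal/mol. Among 64 steps of this class the correction runs from -1.6 kcal/mol to -0.2 kcal/mol in four cases of five, with -0.9 kcal/mol as its median; the step told here lies over that range. On a further step of the class take 0.9 kcal/mol off the electronic barrier and keep a margin of 0.7 kcal/mol: that held in at least four of five counted steps. 9.2 kcal/mol less 0.9 kcal/mol leaves 8.3 kcal/mol; computed: 9.1 kcal/mol; the gap, 0.8 kcal/mol, lies outside the margin.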